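`COC(=O)[C@@:2](C1CC1)([C:8](=[O:1])[O-:3])[N+:7](=O)[O-]`

This discussion centres on a single carbon, C2, which bears no hydrogen. As drawn, C2 carries four groups: a methyl ester group, a cyclopropyl group, a carboxylate whose carbon is C8, and a nitro group whose nitrogen is N7. C8 is doubly bonded to O1 and singly bonded to O3, and O3 bears the negative charge of the carboxylate. N7 bears a positive formal charge. The reaction as drawn is `COC(=O)[C@@:2](C1CC1)([C:8](=[O:1])[O-:3])[N+:7](=O)[O-]>>COC(=O)[C:2](C1CC1)=[N+:7]([O-])[O-].[C:8](=[O:1])=[O:3]`. The step drawn here, read from left to right, is a loss of carbon dioxide from a nitroacetate anion.

One bond is marked as breaking, C8-C2, and the fragment that leaves contains C8, O1 and O3. C2-N7 rises to a double bond, and the double bond from N7 to oxygen drops to a single bond. O3-C8 rises to a double bond. C8-O1 is drawn double on both sides. The nitrogen on the right holds two oxygens, each with a negative formal charge, and the ester and cyclopropyl groups stay on C2. C2 is drawn as a stereocentre on the left and as a doubly bonded carbon on the right. Both sides carry the same net charge. The drawing goes no further than this, and what follows is confined to what the calculation shows for this one step.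

Throughout, unless the sentence names something else, read every energy as electronic energy at B3LYP-D3(BJ)/ma-def2-SVP (with p functions on hydrogen) in a conductor-like polarizable continuum model of water and every barrier as measured from the minimum at the reactant end of the path; the geometries were optimised in that medium too. Here, charges are IAO charges and bond orders are Wiberg bond orders in the IAO basis. Along the path the bonds change in one stage.

The bond to follow is C8-C2. The point at 28% of the stretch of the path in which the bonds change has an electronic energy at B3LYP-D3(BJ)/ma-def2-SVP (with p functions on hydrogen) in a conductor-like polarizable continuum model of water of 6.0 kcal/mol above the minimum at the reactant end of the path, with 1.83 Å for C8-C2 (bond order 0.63). Where along the stretch does C8-C2 reach the middle of its change? C8-C2 reaches half of its change at 49% of the stretch of the path in which the bonds change. Where does the transition state lie? The transition state is reached at 60% of that stretch. Its shape is s-trans: the non-reacting carbonyl group on C2 has its oxygen on the side of its bond to C2 away from the forming double bond C2-N7.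

How high does the transition state stand? The calculation gives a barrier of 9.7 kcal/mol above the minimum at the reactant end of the path, in electronic energy at B3LYP-D3(BJ)/ma-def2-SVP (with p functions on hydrogen) in a conductor-like polarizable continuum model of water. The second level of the calculation gives a barrier of 13.6 kcal/mol above the minimum at the reactant end of the path, in electronic energy at ωB97M-V/def2-TZVP//B3LYP-D3(BJ)/ma-def2-SVP (with p functions on hydrogen) in a conductor-like polarizable continuum model of water. How far has the breaking bond C8-C2 come at the transition state? Early or late is judged here by the bond order: the breaking bond has come 66% of its way at the transition state (early under 40%, late over 60%), which makes it late; the place on the way, in per cent of the stretch, is a second measure.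

Beyond the transition state, the bond to look at is again C8-C2. The point at 75% of the stretch of the path in which the bonds change has an electronic energy at B3LYP-D3(BJ)/ma-def2-SVP (with p functions on hydrogen) in a conductor-like polarizable continuum model of water of 8.9 kcal/mol above the minimum at the reactant end of the path, with 2.36 Å for C8-C2 (bond order 0.15). The point at 75% of that stretch is not the path's end: its energy stands 9.3 kcal/mol above the minimum at the product end of the path. The step has a reaction energy that comes to -0.4 kcal/mol between the minima at the two ends of the path, in electronic energy at B3LYP-D3(BJ)/ma-def2-SVP (with p functions on hydrogen) in a conductor-like polarizable continuum model of water.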